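`C[Si](C)(C)C/[C:4]([CH:8]=[CH2:6])=[CH:1]/[CH:3]=[C:9]=O`

A trimethylsilylmethyl group stands on C4, the carbon that also carries a vinyl group, made up of C8 and C6, and a double bond to C1. C1 is joined by a single bond to C3, and C3 belongs to a ketene, with C9 as its central carbon and an oxygen on C9. The chain therefore runs from C9 through C3, C1, C4 and C8 to the terminal methylene carbon C6. The reaction as drawn is `C[Si](C)(C)C/[C:4]([CH:8]=[CH2:6])=[CH:1]/[CH:3]=[C:9]=O>>C[Si](C)(C)C[C:4]1=[CH:8][CH2:6][C:9](=O)[CH:3]=[CH:1]1`.

As drawn, from left to right, this step is a six-electron ring closure of a dienylketene to a cyclohexa-2,4-dienone.

C9-C6 is the new bond, and it closes the ring. The ring of the product as drawn has six members. C3-C1 and C4-C8 rise to double bonds. C9-C3, C1-C4 and C8-C6 drop to single bonds. C9 keeps its oxygen and is a ketone carbon in the product, and C6 carries two hydrogens there. The trimethylsilylmethyl group stays on C4, which now stands in the ring between C1 and C8.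

For the energies that come, the level is B3LYP-D3(BJ)/def2-SVP in the gas phase and the energies are given in electronic energy, unless something else is named; a barrier is counted from the minimum at the reactant end of the path. For the bonds, by bond order is meant the Wiberg bond order in the IAO basis, by charge the IAO charge.

Where on the path does the transition state lie? The transition state lies at 38% of the stretch of the path in which the bonds change. Judged by how far the bond changes have come, the transition state is early. The atoms to look at there are C9 and C6, the two ends of the new bond. At 38% of the stretch of the path in which the bonds change the electronic energy at B3LYP-D3(BJ)/def2-SVP in the gas phase is 6.8 kcal/mol above the minimum at the reactant end of the path, with C9-C6 at 2.21 Å (bond order 0.28).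

How high is the climb to that point? The climb comes out as a barrier of 6.8 kcal/mol in electronic energy above the minimum at the reactant end of the path at B3LYP-D3(BJ)/def2-SVP in the gas phase. Beside it stands a barrier of 10.7 kcal/mol in electronic energy above the minimum at the reactant end of the path at ωB97M-V/def2-TZVP//B3LYP-D3(BJ)/def2-SVP in the gas phase.

Do the six bonds change in a single run, or in separate stretches with a pause between them? Along the path the bonds change in one stage.

Where along that run does the new bond C9-C6 reach its midway mark? C9-C6 is half changed at 54% of the stretch of the path in which the bonds change.

Beyond the transition state the pair to look at is again C9 and C6. At 72% of the stretch of the path in which the bonds change the electronic energy at B3LYP-D3(BJ)/def2-SVP in the gas phase is 6.2 kcal/mol below the minimum at the reactant end of the path, with C9-C6 at 1.87 Å (bond order 0.73).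

At 72% of that stretch the path is not yet at its end: the energy there lies 24.7 kcal/mol above the minimum at the product end of the path. The calculation gives a reaction energy of -30.9 kcal/mol in electronic energy between the minima at the two ends of the path at B3LYP-D3(BJ)/def2-SVP in the gas phase.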